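The groups around the reacting atoms can be read directly from the reaction as drawn, `CC[C:5]([CH-:10][N+:3](C)(C)[CH2:7][CH:6]=[CH2:4])=[O:9]>>CC[C:5]([C@H:10]([CH2:4][CH:6]=[CH2:7])[N:3](C)C)=[O:9]`. C10 carries a formal negative charge and one hydrogen. It stands between the ketone carbon C5, which bears an ethyl group and O9, and N3, which bears a formal positive charge and two methyl groups. The allyl chain hangs from N3 through C7, and its double bond joins C6 to the methylene end C4. In the product, `[CH2:7]=[CH:6][CH2:4][C@@H:10]([C:5](=[O:9])CC)[N:3](C)C`, N3 is a neutral amine nitrogen and C10 bears the new chain. C4-C10 forms and C7-N3 breaks, while C6-C7 rises to a double bond and C4-C6 drops to a single bond.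

The step drawn here, read from left to right, is a [2,3]-sigmatropic rearrangement of an allylic sulfonium or ammonium ylide.

The forecaster reasoned that the ketone would delocalize the negative charge on C10 and would damp its nucleophilicity. It reasoned that the positive nitrogen would be a good leaving centre. It thought that the adjacent charge would weaken the breaking carbon-nitrogen bond. The forecaster assumed that the unsubstituted end C4 would exact no penalty. It expected a rearrangement that runs readily once the ylide forms. The forecaster judged that a gas-phase molecule with separated charges would collapse into a neutral one with a carbon-carbon bond replacing a carbon-nitrogen bond. It expected charge neutralization to favour the step strongly and the lost enolate-type stabilization to offset this only in part.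

For the energies that now enter the discussion, unless something else is named, barriers are counted from the reactant at its lowest located minimum and given in electronic energy, in the gas phase, at ωB97M-V/def2-TZVP//B3LYP-D3(BJ)/def2-SVP. The calculation finds an 18.0 kcal/mol barrier in electronic energy above the reactant at its lowest located minimum at ωB97M-V/def2-TZVP//B3LYP-D3(BJ)/def2-SVP in the gas phase. The blind forecast of 15.0 kcal/mol for the barrier in electronic energy above the reactant at its lowest located minimum at ωB97M-V/def2-TZVP//B3LYP-D3(BJ)/def2-SVP in the gas phase came out 3.0 kcal/mol too low.

A second starting point is the minimum at the reactant end of the path. From there the same saddle point stands at a 17.1 kcal/mol barrier in electronic energy above the minimum at the reactant end of the path at ωB97M-V/def2-TZVP//B3LYP-D3(BJ)/def2-SVP in the gas phase.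

The level of theory is the next variable. Keeping the structures of the saddle point and of the minima on both sides as B3LYP-D3(BJ)/def2-SVP gave them, the barrier in electronic energy above the reactant at its lowest located minimum in the gas phase is 8.6 kcal/mol at B3LYP-D3(BJ)/def2-SVP, 12.2 kcal/mol at PBE0-D3(BJ)/def2-SVP, 12.6 kcal/mol at PBE0-D3(BJ)/def2-TZVP, 16.1 kcal/mol at ωB97X-D/def2-TZVP and 18.0 kcal/mol at ωB97M-V/def2-TZVP. Each of the other levels can also be set against the level of the geometries. Set against B3LYP-D3(BJ)/def2-SVP, PBE0-D3(BJ)/def2-SVP//B3LYP-D3(BJ)/def2-SVP raises the barrier, counted from the reactant at its lowest located minimum, by 3.6 kcal/mol; both barriers are in electronic energy in the gas phase. A change of basis set within the same functional comes next: set against B3LYP-D3(BJ)/def2-SVP, PBE0-D3(BJ)/def2-TZVP//B3LYP-D3(BJ)/def2-SVP raises the barrier, counted from the reactant at its lowest located minimum, by 4.0 kcal/mol; both barriers are in electronic energy in the gas phase. The remaining comparison concerns a third functional: set against B3LYP-D3(BJ)/def2-SVP, ωB97X-D/def2-TZVP//B3LYP-D3(BJ)/def2-SVP raises the barrier, counted from the reactant at its lowest located minimum, by 7.5 kcal/mol; both barriers are in electronic energy in the gas phase.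

The medium is varied last. At B3LYP-D3(BJ)/def2-SVP, in electronic energy, a conductor-like polarizable continuum model of acetonitrile in place of the gas phase raises the barrier, counted from the reactant at its lowest located minimum, by 3.9 kcal/mol; at B3LYP-D3(BJ)/def2-SVP, in electronic energy, the SMD (solvation model based on density) continuum model of acetonitrile in place of the gas phase raises the barrier, counted from the reactant at its lowest located minimum, by 4.0 kcal/mol. A second solvent supplies a further pair of shifts. At B3LYP-D3(BJ)/def2-SVP, in electronic energy, a conductor-like polarizable continuum model of toluene in place of the gas phase raises the barrier, counted from the reactant at its lowest located minimum, by 2.1 kcal/mol; at B3LYP-D3(BJ)/def2-SVP, in electronic energy, the SMD (solvation model based on density) continuum model of toluene in place of the gas phase raises the barrier, counted from the reactant at its lowest located minimum, by 1.9 kcal/mol.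

The step leads to a reaction energy that comes to -30.4 kcal/mol in electronic energy between the reactant and the product, each at its lowest located minimum at ωB97M-V/def2-TZVP//B3LYP-D3(BJ)/def2-SVP in the gas phase. The blind forecast of -35.0 kcal/mol for the reaction energy in electronic energy between the reactant and the product, each at its lowest located minimum at ωB97M-V/def2-TZVP//B3LYP-D3(BJ)/def2-SVP in the gas phase came out 4.6 kcal/mol too low. The path itself carries a reaction energy that comes to -29.6 kcal/mol in electronic energy between the minima at the two ends of the path at ωB97M-V/def2-TZVP//B3LYP-D3(BJ)/def2-SVP in the gas phase. The same path also carries a reaction energy that comes to -30.2 kcal/mol in electronic energy between the minima at the two ends of the path at B3LYP-D3(BJ)/def2-SVP in the gas phase.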